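The dipole `C/[N+:4]([CH2-:1])=[CH:8]/[C:3](C)=O` carries an acetyl group on C8, with C3 as the carbonyl carbon of that group. Its other end, C1, is a bare methylene carbon with the formal negative charge as drawn, and the middle atom N4 bears a methyl group and the formal positive charge. The alkene `C[C:10](CO)=[CH2:2]` has two quite different ends: C10 carries a methyl group and a hydroxymethyl group, while C2 is a bare methylene carbon. The substituted carbons are therefore C8 on the dipole and C10 on the alkene.

Two carbon-carbon bonds must form, and the alkene can meet the dipole in two orientations. One, drawn as `C/[N+:4]([CH2-:1])=[CH:8]/[C:3](C)=O.C[C:10](CO)=[CH2:2]>>C[N:4]1[CH2:1][C@:10](C)(CO)[CH2:2][C@H:8]1[C:3](C)=O`, forms C8-C2 and C1-C10, and the substituted carbons end up apart. The other, drawn as `C/[N+:4]([CH2-:1])=[CH:8]/[C:3](C)=O.C[C:10](CO)=[CH2:2]>>C[N:4]1[CH2:1][CH2:2][C@:10](C)(CO)[C@H:8]1[C:3](C)=O`, forms C8-C10 and C1-C2, and the substituted carbons end up bonded to each other. In both, C2-C10 and N4-C8 drop to single bonds. The products `CC(=O)[C@@H]1C[C@@](C)(CO)CN1C` and `CC(=O)[C@H]1N(C)CC[C@]1(C)CO` each hold a five-membered ring. Each orientation comes in an exo and an endo form, four paths in all. In the endo form the methyl group on the alkene points to the side of the dipole's middle atom, and in the exo form it points away from it.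

The forecaster reasoned that C8 and C10 would be the two most substituted centres. It expected that forcing them together would generate a quaternary carbon next to a tertiary carbon bearing the ketone. The forecaster expected that both apart paths would lie below both bonded paths. It reasoned that in the endo arrangement the hydroxyl group would reach the acetyl oxygen. It thought that the exo arrangement would lose that contact. The forecaster expected that endo would lie below exo in the apart pair. It expected that endo would lie below exo in the bonded pair as well.

Here the level is ωB97M-V/def2-TZVP//B3LYP-D3(BJ)/def2-SVP in the gas phase, energies are told in electronic energy and a barrier is measured from the separated molecules, save where something else is named. The blind forecast that the barriers would rise in the order the endo substituted carbons apart path, the exo substituted carbons apart path, the endo substituted carbons bonded path and the exo substituted carbons bonded path does not hold: in rising order of the barrier in electronic energy above the separated molecules at ωB97M-V/def2-TZVP//B3LYP-D3(BJ)/def2-SVP in the gas phase: the endo substituted carbons apart path, 3.5 kcal/mol, and the endo substituted carbons bonded path, 3.6 kcal/mol, about the same; the exo substituted carbons bonded path, 6.3 kcal/mol, and the exo substituted carbons apart path, 6.8 kcal/mol, about the same.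

The saddle points themselves come next. The charges are IAO charges and the bond orders are of Wiberg's kind, in the IAO basis, at B3LYP-D3(BJ)/def2-SVP. The transition state is early in all four paths.

The forming bonds can now be taken path by path, beginning with the exo form. C1-C10 at the transition state of the exo substituted carbons apart path, 2.21 Å, is shorter than C8-C2, 2.45 Å. The other orientation pairs the carbons differently: C8-C10 at the transition state of the exo substituted carbons bonded path, 2.68 Å, is longer than C1-C2, 2.10 Å, and C1-C2 is further along than C8-C10 at the transition state of the exo substituted carbons bonded path. The endo form raises the same question. C8-C2 at the transition state of the endo substituted carbons apart path, 2.50 Å, is longer than C1-C10, 2.17 Å, and C1-C10 is further along than C8-C2 at the transition state of the endo substituted carbons apart path. The bonded counterpart shows the same kind of pairing: C8-C10 at the transition state of the endo substituted carbons bonded path, 2.81 Å, is longer than C1-C2, 2.04 Å, and at the transition state of the endo substituted carbons bonded path, C8-C10 is less advanced than C1-C2.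

What of the two endo paths, set against each other? The barrier in electronic energy above the separated molecules at ωB97M-V/def2-TZVP//B3LYP-D3(BJ)/def2-SVP in the gas phase of the endo substituted carbons bonded path and that of the endo substituted carbons apart path lie 0.1 kcal/mol apart, which counts as about the same, and the endo substituted carbons apart path and the endo substituted carbons bonded path lie too close to name a winner. The apart pair has a gap of its own: the barrier in electronic energy above the separated molecules at ωB97M-V/def2-TZVP//B3LYP-D3(BJ)/def2-SVP in the gas phase of the endo substituted carbons apart path lies 3.3 kcal/mol below that of the exo substituted carbons apart path. Across orientation and shape at once, the barrier in electronic energy above the separated molecules at ωB97M-V/def2-TZVP//B3LYP-D3(BJ)/def2-SVP in the gas phase of the exo substituted carbons bonded path lies 2.8 kcal/mol above that of the endo substituted carbons apart path. The series as a whole spans a range of 3.3 kcal/mol between the lowest and the highest value of the barrier in electronic energy above the separated molecules at ωB97M-V/def2-TZVP//B3LYP-D3(BJ)/def2-SVP in the gas phase in the series.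

The charges at the saddle points offer a further comparison, starting at the dipole's substituted end: in rising order of the charge on C8 at the transition state: the endo substituted carbons bonded path, -0.21 e, and the exo substituted carbons bonded path, -0.20 e, about the same; the endo substituted carbons apart path, -0.17 e, and the exo substituted carbons apart path, -0.16 e, about the same. At the methylene end, the apart paths carry -0.21 e on C1 at the transition state of the exo substituted carbons apart path and -0.19 e on C1 at the transition state of the endo substituted carbons apart path. The bonded paths carry -0.17 e on C1 at the transition state of the exo substituted carbons bonded path and -0.15 e on C1 at the transition state of the endo substituted carbons bonded path.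

Turning from the saddle points to the products, in rising order of the reaction energy in electronic energy between the separate, relaxed molecules of the two sides at ωB97M-V/def2-TZVP//B3LYP-D3(BJ)/def2-SVP in the gas phase: the endo substituted carbons apart path, -60.2 kcal/mol; the endo substituted carbons bonded path, -58.0 kcal/mol, and the exo substituted carbons apart path, -58.0 kcal/mol, and the exo substituted carbons bonded path, -57.7 kcal/mol, about the same.

A second set of barriers stands beside the first. The exo paths come to a 1.4 kcal/mol barrier in electronic energy above the separated molecules at B3LYP-D3(BJ)/def2-SVP in the gas phase on the exo substituted carbons apart path and a -0.5 kcal/mol barrier in electronic energy above the separated molecules at B3LYP-D3(BJ)/def2-SVP in the gas phase on the exo substituted carbons bonded path. The endo paths come to a -2.8 kcal/mol barrier in electronic energy above the separated molecules at B3LYP-D3(BJ)/def2-SVP in the gas phase on the endo substituted carbons apart path and a -4.0 kcal/mol barrier in electronic energy above the separated molecules at B3LYP-D3(BJ)/def2-SVP in the gas phase on the endo substituted carbons bonded path.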